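Study note on one azide and alkene step. Start from the drawing: `C=C[N:1]=[N+:7]=[N-:6].NC(=O)[CH:4]=[CH2:8]>>C=C[N:1]1[N:7]=[N:6][C@H:4](C(N)=O)[CH2:8]1`.

Azide side: N1 carries the vinyl group, whose carbon-carbon double bond is drawn unchanged on both sides of the arrow. N1 is joined by a double bond to N7, which bears the formal plus charge, and N7 is joined by a double bond to N6, the terminal nitrogen with the formal minus charge. Alkene side: C4 carries one hydrogen and the primary amide group, attached through its carbonyl carbon. C8 is the methylene end, with two hydrogens and no other group. C4 and C8 are joined by a double bond. Each partner therefore brings a pair of end atoms: N1 and N6 on one side, C4 and C8 on the other.

Now the drawn product. The three nitrogens and the two carbons make up one five-membered ring, and the formal charges are gone. Reading round it: N1, N7, N6, C4, C8, and back to N1. N1 is bonded to C8, the methylene end, and N6 is bonded to C4, the carbon with the amide group. So the nitrogen with the vinyl group ends up next to the methylene, and the carbon with the amide group ends up next to the terminal nitrogen of the old chain. N1-C8 forms and N6-C4 forms, in the same step. N1-N7 drops to a single bond, and C8-C4 drops to a single bond. C4 is a stereocentre in the product, drawn as one enantiomer. The vinyl and amide groups come through as drawn.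

At the saddle point the reacting atoms form a ring of five atoms, and the amide carbonyl group is s-cis to the reacting C8-C4 double bond. How high is the barrier to reach it?

No structure was relaxed in a solvent: each number there rests on single points at the gas-phase geometries and is set against the gas phase; energies are electronic, at B3LYP-D3(BJ)/def2-SVP, the barrier counted from the complex of the two partners; 0.5 kcal/mol or less counts as about the same. The calculation finds a barrier of 17.5 kcal/mol in the gas phase for this step. For acetonitrile, the conductor-like model lowers the barrier by 0.5 kcal/mol; SMD lowers it by 1.2 kcal/mol: the first counts as about the same as in the gas phase. For toluene, the conductor-like model lowers the barrier by 0.3 kcal/mol; SMD lowers it by 1.3 kcal/mol: the first counts as about the same as in the gas phase. In the conductor-like model the barrier comes out about the same in acetonitrile and in toluene: 0.2 kcal/mol apart. The charges are IAO charges. The labelled atoms are N1, N7 and N6 of the azide chain and C4 and C8 of the alkene, and the bonds that change at them are N1-C8, N6-C4, N1-N7, C8-C4 and N7-N6; the last is drawn as a double bond on both sides, and only its computed order changes. Signs aside, the labelled atoms bear 0.27 e less charge at the transition state than at the reactant end of the path. In every 100 steps computed alike whose labelled atoms bear over 0.10 e less charge, signs aside, at the transition state, acetonitrile in the conductor-like model lowers the barrier in 31, raises it in 34 and leaves it about the same in 35: this step belongs to the 35 with about the same barrier; in SMD acetonitrile lowers this step's barrier.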